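The question is which bonds change when this aryl nitrile sulfide meets chloroacetylene, and how high the barrier of the step stands in each setting of the calculation.

The groups on the reacting atoms can be read straight off the drawing `CCC(=O)c1ccc([C:8]#[N+:3][S-:4])cc1.Cl[C:2]#[CH:9]>>CCC(=O)c1ccc(-[c:8]2[n:3][s:4][cH:9][c:2]2Cl)cc1`. C8 carries a benzene ring, and a propanoyl group stands on that ring para to C8. C8 is triply bonded to N3, which bears a formal plus charge, and N3 is bonded to S4, which bears a formal minus charge. The chain C8, N3, S4 therefore has a carbon end and a sulfur end, and these two ends are the atoms that take up new bonds. In the partner, C2 carries chlorine, C9 carries hydrogen, and a triple bond joins the two.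

The product shows how the ends are paired. C8-C2 forms, joining the aryl-bearing carbon to the chlorine-bearing carbon. S4-C9 forms, joining sulfur to the hydrogen-bearing carbon. The product is an isothiazole, a ring of five atoms in which nitrogen and sulfur are neighbours. Going round it, one meets C8, N3, S4, C9 and C2, and then C8 again. Chlorine now stands on the ring carbon next to the aryl-bearing carbon, and hydrogen stands on the ring carbon next to sulfur. Every atom of both reactants is present in the product, and the product is drawn with no formal charges. The benzene ring and the propanoyl group stand in the product exactly as they stand in the reactant.

What remains is the height of the barrier on the way to this ring.

No structure was relaxed in a solvent: each number there rests on single points at the gas-phase geometries and is set against the gas phase; energies are electronic, at B3LYP-D3(BJ)/def2-SVP, the barrier counted from the complex of the two partners; 0.5 kcal/mol or less counts as about the same.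

For this step the calculation gives a barrier of 15.7 kcal/mol in the gas phase.

The saddle point in question lies on the path that joins C8 to C2 and S4 to C9.

With the conductor-like model, acetonitrile raises the barrier by 0.9 kcal/mol; toluene raises it by 0.4 kcal/mol: the second counts as about the same as in the gas phase.

With SMD, acetonitrile raises the barrier by 0.6 kcal/mol; toluene raises it by 0.4 kcal/mol: the second counts as about the same as in the gas phase.

For each solvent the two continuum models, the conductor-like one and SMD, give barriers within 0.5 kcal/mol of each other.

Charges are IAO charges.

The labelled atoms are, as drawn, the aryl-bearing carbon C8, the nitrogen N3, the sulfur S4, the chlorine-bearing carbon C2 and the hydrogen-bearing carbon C9; C8-C2 and S4-C9 form, while C8-N3 and C2-C9, drawn triple in the reactants, stand as ring bonds in the product.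

The labelled atoms bear about as much charge, whatever its sign, at the transition state as at the reactant end of the path.

Take 100 steps computed alike whose labelled atoms bear about as much charge, signs aside, at the transition state: acetonitrile in the conductor-like model lowers the barrier in 46 of them, leaves it about the same in 36 and raises it in 18; this step is among the 18 with the higher barrier; in SMD acetonitrile raises this step's barrier.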